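`O=c1o[cH:5][cH:4][cH:1][cH:9]1.O=C[C:2](Cl)=[CH2:7]>>O=C[C@@:2]1(Cl)[C@@H:5]2OC(=O)[C@@H:9]([CH:1]=[CH:4]2)[CH2:7]1`

`O=c1o[cH:5][cH:4][cH:1][cH:9]1.CC[C:2](C=O)=[CH2:7]>>CC[C@:2]1(C=O)[C@@H:5]2OC(=O)[C@@H:9]([CH:1]=[CH:4]2)[CH2:7]1`

Each of the two reactions drawn here, read from left to right, is a Diels-Alder reaction of a 2-pyrone with an alkene.

Both the chloro member and the ethyl member start from the same pyrone, a ring made of a ring oxygen, a lactone carbonyl carbon and the ring carbons C5, C4, C1 and C9, which carry the diene. C5 is bonded to the ring oxygen and C9 to the carbonyl carbon. The partner in each case is an alkene with a methylene end, C7, double-bonded to C2, and C2 carries an aldehyde group. Two bonds form, C9-C7 and C5-C2, and no bond breaks as drawn. In the pyrone, C1-C4 rises to a double bond, while C9-C1 and C4-C5 each drop to a single bond. In the alkene, C7-C2 drops to a single bond. One group is changed: the chloro member has a chlorine on C2, and the ethyl member has an ethyl group on that same atom. That group therefore sits directly on an atom that gains a bond, beside the aldehyde group. Each product is a bridged bicyclic lactone. Its six-membered carbon ring runs through C9, C7, C2, C5, C4 and C1, and the ring oxygen and the lactone carbonyl carbon span C5 and C9 as a bridge. In the product, C2 is a ring carbon carrying the aldehyde group and the chlorine or the ethyl group.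

Gaps of 1.0 kcal/mol or less are left uncalled; the zero of both barriers is the separated molecules; each structure is optimised at B3LYP-D3(BJ)/def2-SVP, and the harmonic frequencies are computed on it at the same level; every barrier below is computed at B3LYP-D3(BJ)/def2-SVP in the gas phase; the free energies are for 298.15 K, each molecule taken as an ideal gas at 1 atm; from two separated molecules a barrier in free energy also counts the free motion that is lost when the two move as one at the saddle point, which the electronic energy leaves out.

The chloro member's barrier stands at 12.0 kcal/mol and the ethyl member's at 14.0 kcal/mol in electronic energy; the chloro member's is the lower by 2.0 kcal/mol.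

In free energy one finds a barrier of 26.7 kcal/mol for the chloro member and of 28.8 kcal/mol for the ethyl member: the chloro member has the lower barrier, by 2.1 kcal/mol.

The chloro member's barrier moves by +14.7 kcal/mol from electronic energy to free energy, the ethyl member's by +14.8 kcal/mol; the ethyl member's barrier less the chloro member's makes a gap of +2.0 kcal/mol before the change and of +2.1 kcal/mol after, a move of 0.1 kcal/mol.

For the 178 pairs counted in this class, which 125 reactions make up, 15.0 kcal/mol is the median size of a barrier's move and 0.4 kcal/mol that of a gap's; eight of ten gaps move by 0.7 kcal/mol or less; among the 128 pairs with a called gap in electronic energy the order is the same in free energy for 116, the other way round for 1 and too close to call for 11; this pair is one of those counted.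

Turning to a further pair of the class, the gap in free energy is estimated as the gap in electronic energy, plus or minus 0.7 kcal/mol in eight cases of ten; a barrier by itself moves by 15.0 kcal/mol in the median, at least twice as far as a gap (0.4 kcal/mol); none of these numbers says how accurate the harmonic treatment is.

Here the gap moves by 0.1 kcal/mol, which is within the allowance of 0.7 kcal/mol; the pair's order holds: the chloro member has the lower barrier in electronic energy and in free energy.

How often such an estimate holds was counted on some computed cases of the class; for further cases it may hold less often.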